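The bonds to be made and broken are read off the drawn reaction, `[CH2:9]=[N+:1]=[N-:3].COc1ccccc1[C:7]#[C:2]C>>COc1ccccc1[C:7]1=[C:2](C)[CH2:9][N:1]=[N:3]1`. Two bonds form: C9-C2 joins the methylene carbon of the diazo molecule to the alkyne carbon that carries the methyl group, and N3-C7 joins the terminal nitrogen to the alkyne carbon that carries the methoxyphenyl ring. No bond is drawn as lost outright. C9-N1 drops to a single bond, and C2-C7, a triple bond on the left, stands as a double bond in the product. N1 and N3 are joined by a double bond on both sides of the drawing, and the formal charges on those two nitrogens are gone on the right.

The step drawn here, read from left to right, is a 1,3-dipolar cycloaddition of a diazo compound to an alkyne.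

The saddle point of this step and the minima on both sides were optimised at B3LYP-D3(BJ)/def2-SVP, and at that saddle point the reacting atoms form a ring of five atoms. Every other level here is a single point on those geometries.

Two questions stay open. What does each single point do to the barrier, and in which direction? And what are the barriers themselves, level by level? Unless something else is named, barriers are counted from the separated molecules and given in electronic energy, in the gas phase, at B3LYP-D3(BJ)/def2-SVP.

Two of the single-point levels share the first part of their name with the geometry's level. Take those two to begin with. For the first, going from B3LYP-D3(BJ)/def2-SVP to B3LYP/6-31G(d)//B3LYP-D3(BJ)/def2-SVP, in electronic energy in the gas phase, raises the barrier, counted from the separated molecules, by 4.8 kcal/mol. For the second, going from B3LYP-D3(BJ)/def2-SVP to B3LYP-D3(BJ)/def2-TZVP//B3LYP-D3(BJ)/def2-SVP, in electronic energy in the gas phase, raises the barrier, counted from the separated molecules, by 2.0 kcal/mol.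

Then come the levels with another name in front. Going from B3LYP-D3(BJ)/def2-SVP to M06-2X/6-31G(d)//B3LYP-D3(BJ)/def2-SVP, in electronic energy in the gas phase, raises the barrier, counted from the separated molecules, by 1.8 kcal/mol. Next in line, going from B3LYP-D3(BJ)/def2-SVP to ωB97X-D/def2-SVP//B3LYP-D3(BJ)/def2-SVP, in electronic energy in the gas phase, raises the barrier, counted from the separated molecules, by 3.4 kcal/mol.

With the shifts told, the barriers themselves can stand side by side, the geometry's own level in front and the single points in the same order. The barrier in electronic energy above the separated molecules in the gas phase, always with the saddle point and the minima on both sides as optimised at B3LYP-D3(BJ)/def2-SVP, comes to 15.2 kcal/mol at B3LYP-D3(BJ)/def2-SVP, 20.0 kcal/mol at B3LYP/6-31G(d), 17.2 kcal/mol at B3LYP-D3(BJ)/def2-TZVP, 17.0 kcal/mol at M06-2X/6-31G(d), 16.2 kcal/mol at PBE0-D3(BJ)/def2-TZVP and 18.6 kcal/mol at ωB97X-D/def2-SVP.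

What energy lies between the two sides, the open partners on the left and the five-membered ring of the product on the right? The calculation arrives at a reaction energy of -52.8 kcal/mol at B3LYP-D3(BJ)/def2-SVP in the gas phase, in electronic energy, between the separate, relaxed molecules of the two sides. The two single points with the shared first name give a reaction energy of -49.4 kcal/mol at B3LYP/6-31G(d)//B3LYP-D3(BJ)/def2-SVP in the gas phase, in electronic energy, between the separate, relaxed molecules of the two sides and a reaction energy of -47.4 kcal/mol at B3LYP-D3(BJ)/def2-TZVP//B3LYP-D3(BJ)/def2-SVP in the gas phase, in electronic energy, between the separate, relaxed molecules of the two sides. The remaining three give a reaction energy of -58.9 kcal/mol at M06-2X/6-31G(d)//B3LYP-D3(BJ)/def2-SVP in the gas phase, in electronic energy, between the separate, relaxed molecules of the two sides, a reaction energy of -57.6 kcal/mol at PBE0-D3(BJ)/def2-TZVP//B3LYP-D3(BJ)/def2-SVP in the gas phase, in electronic energy, between the separate, relaxed molecules of the two sides and a reaction energy of -58.8 kcal/mol at ωB97X-D/def2-SVP//B3LYP-D3(BJ)/def2-SVP in the gas phase, in electronic energy, between the separate, relaxed molecules of the two sides.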